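The same two molecules, `CO/[CH:6]=[CH:2]\[CH:3]=[CH2:8]` and `N#C/[CH:4]=[CH:1]/Cl`, stand at the start of all four paths discussed here. C6 of the diene carries the methoxy group and C8 is its methylene end; C4 of the other molecule carries the cyano group and C1 the chlorine. Two new carbon-carbon bonds must close a ring of six atoms, and the paths divide over which ends meet. On the ortho pair of paths, C8-C1 and C6-C4 form, giving `CO[C@H:6]1[CH:2]=[CH:3][CH2:8][C@H:1](Cl)[C@H:4]1C#N` by the exo ortho path and `CO[C@@H:6]1[CH:2]=[CH:3][CH2:8][C@H:1](Cl)[C@H:4]1C#N` by the endo ortho path. On the meta pair, C8-C4 and C6-C1 form, giving `CO[C@H:6]1[CH:2]=[CH:3][CH2:8][C@H:4](C#N)[C@H:1]1Cl` by the endo meta path and `CO[C@H:6]1[CH:2]=[CH:3][CH2:8][C@@H:4](C#N)[C@@H:1]1Cl` by the exo meta path. Within each pair the new bonds are the same, and the name, endo or exo, and the drawn configuration of the product differ. On every path C3-C2 rises to a double bond, while C8-C3 and C2-C6 each drop to a single bond, as does the bond between C1 and C4.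

Three questions are open. How far has each new bond come at each transition state? How high is each barrier? Do the ortho and meta pairs, or the names endo and exo, separate those barriers?

The progress of a new bond can be read from its distance and from its bond order; by bond order is meant the Wiberg bond order in the IAO basis, at B3LYP-D3(BJ)/def2-SVP. Take the exo ortho path. C8-C1 at the transition state of the exo ortho path, 1.92 Å, is shorter than C6-C4, 2.82 Å. C8-C1 has covered 55% of the way to its product bond order at the transition state of the exo ortho path, and C6-C4 has covered 18% of the way to its product bond order. The endo ortho path makes the same two bonds. C6-C4 at the transition state of the endo ortho path, 2.42 Å, is longer than C8-C1, 2.11 Å. C8-C1 has covered 46% of the way to its product bond order at the transition state of the endo ortho path, and C6-C4 has covered 28% of the way to its product bond order.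

Turning to the meta pair, the endo meta path closes C8-C4 and C6-C1. C6-C1 at the transition state of the endo meta path, 2.30 Å, is longer than C8-C4, 2.17 Å. C8-C4 has covered 41% of the way to its product bond order at the transition state of the endo meta path, and C6-C1 has covered 36% of the way to its product bond order. The exo meta path closes the same two bonds. C6-C1 at the transition state of the exo meta path, 2.17 Å, is shorter than C8-C4, 2.30 Å. C8-C4 has covered 35% of the way to its product bond order at the transition state of the exo meta path, and C6-C1 has covered 39% of the way to its product bond order.

With the new bonds in view, the energies come next. Throughout, energies are given in electronic energy at ωB97M-V/def2-TZVP//B3LYP-D3(BJ)/def2-SVP in the gas phase, unless something else is named, and a barrier is counted from the separated molecules. In the calculation, in rising order of the barrier in electronic energy above the separated molecules at ωB97M-V/def2-TZVP//B3LYP-D3(BJ)/def2-SVP in the gas phase: the endo ortho path, 20.9 kcal/mol, and the exo meta path, 21.1 kcal/mol, and the exo ortho path, 21.4 kcal/mol, about the same; the endo meta path, 24.7 kcal/mol. The four paths show a range of 3.8 kcal/mol between the lowest and the highest value of the barrier in electronic energy above the separated molecules at ωB97M-V/def2-TZVP//B3LYP-D3(BJ)/def2-SVP in the gas phase in the series.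

Now the closest pairs and the verdict. For the two paths with different bonds and different names, the barrier in electronic energy above the separated molecules at ωB97M-V/def2-TZVP//B3LYP-D3(BJ)/def2-SVP in the gas phase of the exo meta path and that of the endo ortho path lie 0.2 kcal/mol apart, which counts as about the same. The endo ortho path and the exo meta path lie too close to name a winner. The two ortho paths share their new bonds, and the barrier in electronic energy above the separated molecules at ωB97M-V/def2-TZVP//B3LYP-D3(BJ)/def2-SVP in the gas phase of the endo ortho path and that of the exo ortho path lie 0.5 kcal/mol apart, which counts as about the same. The two endo paths differ in which bonds form, and the barrier in electronic energy above the separated molecules at ωB97M-V/def2-TZVP//B3LYP-D3(BJ)/def2-SVP in the gas phase of the endo ortho path lies 3.8 kcal/mol below that of the endo meta path.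

What of the transition states themselves? For the one path where the calculation ranks its two new bonds, at the transition state of the exo ortho path, C8-C1 is further along than C6-C4. As for the place of the saddle point along the reaction, the transition state is early in all four paths.

The barriers can be set out once more, pair by pair. The ortho pair comes to a barrier of 13.8 kcal/mol in electronic energy above the separated molecules at B3LYP-D3(BJ)/def2-SVP in the gas phase on the exo ortho path and a barrier of 13.7 kcal/mol in electronic energy above the separated molecules at B3LYP-D3(BJ)/def2-SVP in the gas phase on the endo ortho path. The meta pair comes to a barrier of 14.7 kcal/mol in electronic energy above the separated molecules at B3LYP-D3(BJ)/def2-SVP in the gas phase on the exo meta path and a barrier of 18.4 kcal/mol in electronic energy above the separated molecules at B3LYP-D3(BJ)/def2-SVP in the gas phase on the endo meta path.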